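`N[c:8]1[cH:4][c:5](O)[nH][c:7]1O`

A hydroxyl group on C5, a second hydroxyl group on C7, an amino group on C8 and one hydrogen on C4: those are the groups at the reacting atoms in `N[c:8]1[cH:4][c:5](O)[nH][c:7]1O>>N[C:8]1=[CH:4][C:5]2(O)N[C:7]12O`. The steps of one class all share one pattern of changing bonds between the same elements; in this step a carbon-carbon bond forms, an aromatic carbon-carbon bond becomes a double bond, two aromatic carbon-carbon bonds become single bonds and two aromatic carbon-nitrogen bonds become single bonds; the members are steps that start from one molecule, taken from two public data sets and computed anew. Of a structure only the changing bonds, and which of them have an atom in common, decide on membership; 9 non-hydrogen atoms is the largest member's size. The reactant is a single molecule, a five-membered ring of four carbons and one nitrogen, drawn aromatic. The ring nitrogen carries a hydrogen and has C5 on one side and C7 on the other, so both hydroxyl-bearing carbons are its direct neighbours. C8 stands next to C7, so the amino group sits on the carbon beside one of the hydroxyl-bearing carbons. C4 lies between C8 and C5 and is the one ring carbon with a hydrogen. In the step C7-C5 forms, joining the two neighbours of the nitrogen. C7-C8 drops to a single bond, C5-C4 drops to a single bond, and C8-C4 rises to a double bond. New in the product are two rings that share C7-C5: a three-membered ring of C5, C7 and the nitrogen, and a four-membered ring of C5, C4, C8 and C7 with its double bond at C8-C4. C5 and C7 now each bear a hydroxyl group, the nitrogen and two ring carbons, all by single bonds, while C8 bears the amino group and C4 its hydrogen on the double bond. Both barriers count from the minimum at the reactant end of the path, at B3LYP-D3(BJ)/def2-SVP, with geometries and harmonic frequencies of that level, as an ideal gas at 298.15 K and 1 atm; in this class one molecule passes through the saddle point. To the electronic barrier are added the changes in zero-point energy and thermal enthalpy and the entropy term, which is minus the temperature times the change in entropy. In electronic energy the barrier is 84.1 kcal/mol, in free energy 82.5 kcal/mol: this step's correction comes to -1.6 kcal/mol. Four in five of 58 counted steps of the class show a correction from -2.8 kcal/mol to -0.9 kcal/mol, median -1.8 kcal/mol; this step's correction lies inside that range. With only the electronic barrier of a further step in hand: take off 1.8 kcal/mol, keep 1.0 kcal/mol as margin; at least four of five counted steps lay inside. Here: 82.3 kcal/mol with the median correction, 82.5 kcal/mol by the calculation: 0.2 kcal/mol apart, inside the margin.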